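In `CC(=O)O[C@H]1C(C)(C)[C@H:3]2[C:4](=O)[O:8][C@@H:6]1[CH:7]=[CH:1]2>>O=[C:4]=[O:8].CC(=O)O[C@H]1C(C)(C)[CH:3]=[CH:1][CH:7]=[CH:6]1`, the bonds that have to break are C3-C4 and C6-O8, and no pair of atoms that stood apart in the reactant ends up bonded. The step drawn here, read from left to right, is a retro-Diels-Alder loss of carbon dioxide from the bicyclic adduct of a 2-pyrone and an alkene.

The reactant has C3 and C6 as its two bridgehead carbons, each carrying one hydrogen, and three bridges of two atoms each link them. One bridge is the lactone: C4 is a carbonyl carbon bound to C3, and O8 is the ring oxygen between C4 and C6. The second bridge is an alkene, with C7 bound to C6, C1 bound to C3, and a double bond between C7 and C1. The third bridge is saturated: the carbon bound to C3 carries two methyl groups, and the carbon bound to C6 carries one hydrogen and an acetate group.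

The product side holds two molecules. One is carbon dioxide, made up of C4, O8 and the carbonyl oxygen that C4 had in the lactone, and O8-C4 rises to a double bond. The other is a cyclohexadiene bearing the acetate group and the two methyl groups. Its ring has six members, all of them carbon. In this ring, C3-C1 rises to a double bond, C7-C6 rises to a double bond, and C1-C7 drops to a single bond. C3 and C6 are the two ends of the diene, each with one hydrogen.

All energies are electronic energies in the gas phase; both levels are run on one set of geometries, from B3LYP-D3(BJ)/def2-SVP; by reaction energy is meant the difference between the separate, relaxed molecules of the two sides. The reaction energy of this step is -3.2 kcal/mol at B3LYP-D3(BJ)/def2-SVP, -1.3 kcal/mol at ωB97M-V/def2-TZVP, a shift of +1.9 kcal/mol. In this class, with 384 steps counted, the shift has a median of +1.5 kcal/mol, eight of ten from +0.7 kcal/mol to +2.7 kcal/mol; this step, one of those counted, lies inside that span. For a further step of this class, add 1.5 kcal/mol to the value at B3LYP-D3(BJ)/def2-SVP, and the result estimates that step's reaction energy at ωB97M-V/def2-TZVP, with a margin of 1.2 kcal/mol, as far as that span reaches from the median; such a margin covers the move from one level to the other and says nothing of the error left at the second. Worked on this step, -3.2 kcal/mol plus 1.5 kcal/mol makes -1.7 kcal/mol; the calculation at ωB97M-V/def2-TZVP has -1.3 kcal/mol, a gap of 0.4 kcal/mol, inside the margin.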